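How high is the barrier of the step `C=[N:8][CH:4](C)[CH:2](O)[O:5]C>>C=[N:8][CH:2](O)[CH:4](C)[O:5]C`, and what does its transition state look like?

The forecaster pictured a double group exchange across the bond that joins the two carbons. O5 would leave C2 for C4, while N8 would leave C4 for C2.

The drawn structures give the frame of this exchange. In the reactant, C2 bears the hydroxyl group and O5, the oxygen of the methoxy group, and C4 bears a methyl group and N8, the imine nitrogen. In the product the hydroxyl group is still on C2 and the methyl group is still on C4, while O5 and N8 have changed places. C2-O5 and C4-N8 break; C2-N8 and C4-O5 form. C2 and C4 stay bonded to each other on both sides of the arrow.

The forecaster expected a roughly square ring of C2, C4, O5 and N8 at the transition state, with each heteroatom bridging both carbons at once. It reasoned that two sigma bonds migrating in concert in such a ring would not be allowed by orbital symmetry in the simple sense. The forecaster judged that this forbidden geometry would carry an intrinsic cost. The forecaster guessed a figure for the barrier from that cost. It reasoned that one carbon-oxygen and one carbon-nitrogen bond would be traded for one of each, and it reasoned that the step should be close to thermoneutral. It concluded that the transition state should be central. It expected C2-O5 and C4-N8 to be stretched to like distances there, and it guessed a figure for each.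

The calculation locates a saddle point with a single imaginary frequency of 773i cm-1. Start with the oxygen on C2: the optimised structures have C2-O5 measuring 1.40 Å at the reactant end of the path and C2-O5 measuring 2.10 Å at the transition state. The forecast of 2.05 Å for C2-O5 was 0.05 Å too short, which counts as a hit.

On the nitrogen side, the path has C4-N8 measuring 1.45 Å at the reactant end of the path and C4-N8 measuring 2.15 Å at the transition state. The forecast of 2.08 Å for C4-N8 was 0.07 Å too short, which counts as a hit.

The new partners complete the ring. For nitrogen on C2 the path has C2-N8 measuring 2.24 Å and C2-N8 measuring 1.45 Å at the product end of the path. For oxygen on C4 it has C4-O5 measuring 1.96 Å at the transition state and C4-O5 measuring 1.41 Å at the product end of the path. Comparing the two contacts of O5, C2-O5 at the transition state, 2.10 Å, is longer than C4-O5, 1.96 Å.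

Distances alone leave open how far each bond has come, and bond orders address that. Charges are IAO charges and bond orders are Wiberg bond orders in the IAO basis, at B3LYP-D3(BJ)/def2-SVP. The bond order of C2-O5 at the transition state, 0.24, is smaller than that of C4-N8, 0.30, and the bond order of C2-N8 at the transition state, 0.21, is smaller than that of C4-O5, 0.36. C2-O5 has covered 77% of the way to its product bond order at the transition state, and C4-N8 has covered 70% of the way to its product bond order. On the forming side, C2-N8 has covered 21% of the way to its product bond order, and C4-O5 has covered 35% of the way to its product bond order. The four forming and breaking bonds have made 51% of their change in bond order on average. The blind forecast that the transition state would be central holds: the saddle point is central.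

The sequence of events comes next. The path has a single stage, with a synchronicity of 0.70 at the transition state. Along the path C2-O5 changes before C4-O5, and along the path C4-N8 changes before C2-N8.

The two heteroatoms also carry charge across the ring. Oxygen O5 has a charge of -0.40 e on O5 at the reactant end of the path and a charge of -0.54 e on O5 at the transition state. Nitrogen N8 has a charge of -0.26 e on N8 at the reactant end of the path and a charge of -0.41 e on N8 at the transition state.

The energies remain. The level is ωB97M-V/def2-TZVP//B3LYP-D3(BJ)/def2-SVP in the gas phase and the energies are given in electronic energy, unless something else is named; a barrier is counted from the minimum at the reactant end of the path. The overall step comes with a reaction energy of 2.8 kcal/mol in electronic energy between the minima at the two ends of the path at ωB97M-V/def2-TZVP//B3LYP-D3(BJ)/def2-SVP in the gas phase. The climb to the saddle point comes out as a 96.9 kcal/mol barrier in electronic energy above the minimum at the reactant end of the path at ωB97M-V/def2-TZVP//B3LYP-D3(BJ)/def2-SVP in the gas phase. The blind forecast of 50.0 kcal/mol for the barrier in electronic energy above the minimum at the reactant end of the path at ωB97M-V/def2-TZVP//B3LYP-D3(BJ)/def2-SVP in the gas phase was 46.9 kcal/mol too low.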